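The trimethylsilyl member is drawn as `[cH:10]1[cH:9][n:4][n:11][cH:1][n:6]1.C[Si](C)(C)/[CH:2]=[CH:7]/C>>C[Si](C)(C)[C@H:2]1[C@H:9]2[CH:10]=[N:6][C@H:1]([N:11]=[N:4]2)[C@@H:7]1C`, the formyl member as `[cH:10]1[cH:9][n:4][n:11][cH:1][n:6]1.C/[CH:7]=[CH:2]/C=O>>C[C@H:7]1[C@H:1]2[N:11]=[N:4][C@H:9]([CH:10]=[N:6]2)[C@@H:2]1C=O`. The pair shown is made of two reactions of a single class: each time, from left to right as drawn, a Diels-Alder reaction of an azine with an alkene or allene.

The single change between the two drawings is the group on C2: a trimethylsilyl group in the trimethylsilyl member, a formyl group in the formyl member. Each left-hand side holds two molecules. One is the six-membered azine ring, common to both members, with nitrogen at N4, N11 and N6 and carbon at C1, C9 and C10. The other is an alkene with its double bond C2-C7, a methyl group on C7 and the varied group on C2. Each right-hand side holds one bicyclic molecule. Two bonds form, C9-C2 and C1-C7, so C9 and C1 are bridgeheads, linked by three bridges of two atoms each: C2-C7, N4-N11 and C10-N6. C2-C7 drops to a single bond. N4-N11 and C10-N6 each rise to a double bond. The ring bonds C10-C9, C9-N4, N11-C1 and C1-N6 each drop to a single bond. No bond breaks. The varied group stands on C2 on both sides, directly on an atom whose bonds change: on the left-hand side C2 is an alkene carbon, on the right-hand side a ring carbon bonded to C9 and C7.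

The structures of reactants and products were optimised once, at B3LYP-D3(BJ)/def2-SVP, and both levels use them; gas phase and electronic energy are common to the four reaction energies; lower means further towards the negative; at 1.0 kcal/mol or less apart, two reaction energies are too close to call; right-hand side less left-hand side, taken between the separate, relaxed molecules of the two sides: that is either member's reaction energy. The trimethylsilyl member has a reaction energy of -16.0 kcal/mol at M06-2X/def2-TZVP, the formyl member one of -11.9 kcal/mol: the trimethylsilyl member is lower in reaction energy by 4.1 kcal/mol. The reaction energies at ωB97M-V/def2-TZVP are -18.8 kcal/mol (the trimethylsilyl member) and -14.7 kcal/mol (the formyl member): the trimethylsilyl member is lower in reaction energy by 4.1 kcal/mol. The formyl member's reaction energy less the trimethylsilyl member's equals the energy of an exchange on paper, in which the formyl member's reaction runs forwards and the trimethylsilyl member's backwards. On going from M06-2X/def2-TZVP to ωB97M-V/def2-TZVP the reaction energy of the trimethylsilyl member shifts by -2.8 kcal/mol, the one of the formyl member by -2.8 kcal/mol; the difference is +4.1 kcal/mol both times: unchanged to the tenth. For this class the count runs over 319 pairs, which draw on 277 reactions: one reaction energy shifts by 2.9 kcal/mol and a pair's difference by 0.3 kcal/mol (median sizes); in eight pairs out of ten the difference changes by 0.7 kcal/mol at most; of 234 pairs with a lower member at M06-2X/def2-TZVP, that member is still the lower at ωB97M-V/def2-TZVP in 206, the other one in none, and the call is too close in 28; this pair was itself counted for the class. In the case of one more pair from this class, carry the difference at M06-2X/def2-TZVP over unchanged; eight times out of ten the difference at ωB97M-V/def2-TZVP lies within 0.7 kcal/mol of that; the ranking is kept in 206 of 234 ranked pairs; a difference changes by 0.3 kcal/mol in the median, a reaction energy on its own shifts by 2.9 kcal/mol: at least twice as much; whether either level is right in itself, these counts do not say. In this pair the difference is the same to the tenth at both settings, within the rule's 0.7 kcal/mol; at M06-2X/def2-TZVP as at ωB97M-V/def2-TZVP, the lower reaction energy belongs to the trimethylsilyl member.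

How often such an estimate holds was counted on some computed cases of the class; for further cases it may hold less often.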